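In the reaction `CC[N+:2](=[CH2:5])[O-:1].C/[CH:8]=[CH:3]/C(F)(F)F>>CC[N:2]1[CH2:5][C@@H:8](C)[C@H:3](C(F)(F)F)[O:1]1`, an ethyl group sits on N2, which also carries O1 and the methylene end C5; on the other partner a methyl group sits on C8 and a trifluoromethyl group on C3. The new bonds are C5-C8 and O1-C3, and they close a five-membered ring made of N2, C5, C8, C3 and O1. C5-N2 drops to a single bond, and C8-C3 drops to a single bond. As drawn, from left to right, this step is a 1,3-dipolar cycloaddition of a nitrone to an alkene. How high is the barrier of this step? What number does it take in each kind of energy, and what number at each level of theory on the same geometries? Where does the step end? Unless something else is named, an energy here is an electronic energy at ωB97M-V/def2-TZVP on geometries from B3LYP-D3(BJ)/def2-SVP in the gas phase and a barrier is counted from the separated molecules. The calculation locates an endo transition state, and this saddle point carries a barrier of 12.6 kcal/mol in electronic energy above the separated molecules at ωB97M-V/def2-TZVP//B3LYP-D3(BJ)/def2-SVP in the gas phase. Endo and exo go by the alkene's methyl group here, and not by its trifluoromethyl group. The next kind of energy brings in the vibrations at their zero point. The step then has a barrier of 14.1 kcal/mol in electronic energy with zero-point energy above the separated molecules at ωB97M-V/def2-TZVP//B3LYP-D3(BJ)/def2-SVP in the gas phase. At B3LYP-D3(BJ)/def2-SVP in the gas phase, electronic energy with zero-point energy in place of electronic energy raises the barrier, counted from the separated molecules, by 1.5 kcal/mol. The enthalpy of activation is the difference in enthalpy between the transition state and the separated reactants. For this step the calculation arrives at a barrier of 13.4 kcal/mol in enthalpy above the separated molecules at ωB97M-V/def2-TZVP//B3LYP-D3(BJ)/def2-SVP in the gas phase. At B3LYP-D3(BJ)/def2-SVP in the gas phase, enthalpy in place of electronic energy moves the barrier, counted from the separated molecules, by 0.8 kcal/mol: the two values count as about the same. Next comes a barrier of 27.4 kcal/mol in free energy (harmonic, 1 atm) above the separated molecules at ωB97M-V/def2-TZVP//B3LYP-D3(BJ)/def2-SVP in the gas phase. At B3LYP-D3(BJ)/def2-SVP in the gas phase, free energy (harmonic, 1 atm) in place of electronic energy raises the barrier, counted from the separated molecules, by 14.8 kcal/mol. What does the treatment of the low modes do to this number? The treatment after Grimme gives a barrier of 27.9 kcal/mol in free energy (low modes after Grimme, 1 atm) above the separated molecules at ωB97M-V/def2-TZVP//B3LYP-D3(BJ)/def2-SVP in the gas phase. And the standard state? The other standard state gives a barrier of 25.5 kcal/mol in free energy (harmonic, 1 M) above the separated molecules at ωB97M-V/def2-TZVP//B3LYP-D3(BJ)/def2-SVP in the gas phase and a barrier of 26.0 kcal/mol in free energy (low modes after Grimme, 1 M) above the separated molecules at ωB97M-V/def2-TZVP//B3LYP-D3(BJ)/def2-SVP in the gas phase. What happens when the geometries stay in place and the method of the energy is exchanged? Keeping the structures of the saddle point and of the minima on both sides as B3LYP-D3(BJ)/def2-SVP gave them, the barrier in electronic energy above the separated molecules in the gas phase is 6.6 kcal/mol at B3LYP-D3(BJ)/def2-SVP, 7.6 kcal/mol at M06-2X/6-31G(d), 5.1 kcal/mol at PBE0-D3(BJ)/def2-SVP, 14.7 kcal/mol at ωB97X-D/def2-TZVP and 12.6 kcal/mol at ωB97M-V/def2-TZVP. Taken one at a time, from B3LYP-D3(BJ)/def2-SVP to M06-2X/6-31G(d)//B3LYP-D3(BJ)/def2-SVP the barrier, counted from the separated molecules, moves by 1.0 kcal/mol: the two values count as about the same; both barriers are in electronic energy in the gas phase. In the second comparison, from B3LYP-D3(BJ)/def2-SVP to PBE0-D3(BJ)/def2-SVP//B3LYP-D3(BJ)/def2-SVP the barrier, counted from the separated molecules, falls by 1.5 kcal/mol; both barriers are in electronic energy in the gas phase. In the third comparison, from B3LYP-D3(BJ)/def2-SVP to ωB97X-D/def2-TZVP//B3LYP-D3(BJ)/def2-SVP the barrier, counted from the separated molecules, rises by 8.1 kcal/mol; both barriers are in electronic energy in the gas phase. The path ends at the product `CCN1C[C@@H](C)[C@H](C(F)(F)F)O1`. The step has a reaction energy that comes to -23.5 kcal/mol in electronic energy between the minima at the two ends of the path at B3LYP-D3(BJ)/def2-SVP in the gas phase. The step shows a reaction energy that comes to -29.6 kcal/mol in electronic energy between the minima at the two ends of the path at ωB97M-V/def2-TZVP//B3LYP-D3(BJ)/def2-SVP in the gas phase.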